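`C[C:10]([CH3:8])=[CH:6][C-:7](C)[N+:1]#[C:2]c1ccccc1`

Student: What happens to H8 in `C[C:10]([CH3:8])=[CH:6][C-:7](C)[N+:1]#[C:2]c1ccccc1>>C[C:10](=[CH2:8])/[CH:6]=[C:7](C)\[N:1]=[CH:2]\c1ccccc1`, and what does the step cost?

Tutor: Let us read the groups off the drawing. C10 carries two methyl groups, and the one built on C8 holds H8. C10 is also double-bonded to C6. Next to C6 stands C7, which has the formal negative charge and its own methyl group. C7 is bonded to N1, which has the formal positive charge, and the phenyl ring sits on C2, the nitrile carbon.

The step drawn here, read from left to right, is a [1,6] shift of hydrogen from a methyl group, cis to the dipole on the far carbon of the vinyl group, to the nitrile carbon of a C-vinyl nitrile ylide, giving a 2-azatriene.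

Now compare the two sides of the drawing. H8-C2 forms and H8-C8 breaks. C8-C10 rises to a double bond, C6-C7 rises to a double bond, C10-C6 drops to a single bond, and N1-C2 drops from a triple to a double bond. Three questions are open: what does the transition state look like, how far has each bond come there, and what does the step cost?

Take the geometry of H8 between its two carbons. The optimised structure has 1.43 Å for H8-C2 and 1.30 Å for H8-C8 at the transition state. How far has each bond come? For this, charges are IAO charges and bond orders are Wiberg bond orders in the IAO basis. H8-C2 stands at 42% of its change in bond order at the transition state, and H8-C8 stands at 43% of its change in bond order. H8-C8 and H8-C2 are about equally far along at the transition state. Where does this point lie between reactant and product? The transition state is central, and the path runs in one stage.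

What charge does the travelling hydrogen carry? The calculation has H8 with a charge of 0.14 e at the reactant end of the path, next to H8 with a charge of 0.13 e at the transition state. And the carbon receiving it? Here we find C2 with a charge of -0.09 e at the reactant end of the path, next to C2 with a charge of 0.00 e at the transition state.

Now for the cost. For the energies, the setting, unless another is named: electronic energy, B3LYP-D3(BJ)/def2-SVP, the gas phase, with a barrier measured from the minimum at the reactant end of the path. The step needs a barrier of 9.9 kcal/mol at B3LYP-D3(BJ)/def2-SVP in the gas phase, in electronic energy, above the minimum at the reactant end of the path. And where does it end? The computed path closes with a reaction energy of -19.6 kcal/mol at B3LYP-D3(BJ)/def2-SVP in the gas phase, in electronic energy, between the minima at the two ends of the path.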